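Start with the drawing: `C[N:6](C)C.C1C[CH:8]1[CH2:4][Cl:7]>>C[NH+:6](C)C.[Cl-:7].C1C[C:8]1=[CH2:4]`. The substrate `[Cl:7][CH2:4][CH:8]1CC1` is a ring of three carbons carrying a chloromethyl group. H8 sits on the ring carbon C8. Right beside it, the methylene carbon C4 bears Cl7. The amine `C[N:6](C)C` brings N6, with three methyl groups on it and no hydrogen. Reading across the arrow, N6-H8 forms, H8-C8 breaks and C4-Cl7 breaks, while C8-C4 rises to a double bond. The nitrogen ends up as a cation, the chlorine leaves as an anion, and the ring keeps its three carbons with a methylene end doubly bonded to it.

The step drawn here, read from left to right, is an E2 elimination from an alkyl halide with an amine as the base.

The transition state has the anti shape: H8 and Cl7 lie on opposite sides of C8-C4.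

How high should the climb be, going by the structures alone? The forecaster expected several features to make it costly. The forecaster reasoned that a hydrogen on a carbon of the small ring would be held tightly. It reasoned that a neutral amine of moderate strength would be reluctant to pull that hydrogen off. The forecaster pictured a charge-separated transition state that would depend on the medium. It judged a primary chloride adequate as a leaving group and not especially eager to go. It expected further cost from forcing C8 toward planarity inside the small ring. The forecaster guessed a value for the barrier from these points.

The reaction energy got its own argument. The forecaster expected the polar continuum to help the two ions on the product side. It reasoned that this help should fall short of paying for a proton moving from carbon to a neutral amine. It expected the double bond on the small ring to add to the cost. The forecaster guessed an uphill step.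

Now the climb itself. What follows is electronic energy at ωB97M-V/def2-TZVP on geometries from B3LYP-D3(BJ)/ma-def2-SVP (with p functions on hydrogen) in a conductor-like polarizable continuum model of acetonitrile wherever nothing else is named, with each barrier counted from the separated molecules; the geometries were optimised in that medium too. The saddle point sits at a barrier in electronic energy above the separated molecules at ωB97M-V/def2-TZVP//B3LYP-D3(BJ)/ma-def2-SVP (with p functions on hydrogen) in a conductor-like polarizable continuum model of acetonitrile that comes to 31.2 kcal/mol. On the climb: the blind forecast of 30.0 kcal/mol for the barrier in electronic energy above the separated molecules at ωB97M-V/def2-TZVP//B3LYP-D3(BJ)/ma-def2-SVP (with p functions on hydrogen) in a conductor-like polarizable continuum model of acetonitrile came out 1.2 kcal/mol too low, which counts as a hit.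

From where is that counted? The two molecules can also meet first and form a complex, and that complex is a second zero. From there the saddle point has a barrier in electronic energy above the complex of the two partners at ωB97M-V/def2-TZVP//B3LYP-D3(BJ)/ma-def2-SVP (with p functions on hydrogen) in a conductor-like polarizable continuum model of acetonitrile that comes to 32.0 kcal/mol. The barrier in electronic energy at B3LYP-D3(BJ)/ma-def2-SVP (with p functions on hydrogen) in a conductor-like polarizable continuum model of acetonitrile counted from the complex of the two partners and that counted from the separated molecules lie 0.8 kcal/mol apart, which counts as about the same. The depth of the complex is no sharp number here: in a double-zeta basis close partners borrow each other's basis functions, and that lowers both the complex and the transition state by a few kcal/mol against the separated molecules.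

Next question: what happens to the same structures under other levels? Side by side, on the geometries optimised at B3LYP-D3(BJ)/ma-def2-SVP (with p functions on hydrogen), the saddle point's and those of the minima on both sides, the barrier in electronic energy above the separated molecules in a conductor-like polarizable continuum model of acetonitrile comes to 18.5 kcal/mol at B3LYP-D3(BJ)/ma-def2-SVP (with p functions on hydrogen), 22.7 kcal/mol at B3LYP-D3(BJ)/def2-TZVP, 26.1 kcal/mol at PBE0-D3(BJ)/def2-TZVP, 28.5 kcal/mol at ωB97X-D/def2-TZVP and 31.2 kcal/mol at ωB97M-V/def2-TZVP.

What remains is where the step leads. The path ends with a reaction energy in electronic energy between the minima at the two ends of the path at ωB97M-V/def2-TZVP//B3LYP-D3(BJ)/ma-def2-SVP (with p functions on hydrogen) in a conductor-like polarizable continuum model of acetonitrile that comes to 3.1 kcal/mol. The same two ends also carry a reaction energy in electronic energy between the minima at the two ends of the path at B3LYP-D3(BJ)/ma-def2-SVP (with p functions on hydrogen) in a conductor-like polarizable continuum model of acetonitrile that comes to -6.1 kcal/mol. The step also has a reaction energy in electronic energy between the separate, relaxed molecules of the two sides at ωB97M-V/def2-TZVP//B3LYP-D3(BJ)/ma-def2-SVP (with p functions on hydrogen) in a conductor-like polarizable continuum model of acetonitrile that comes to 9.4 kcal/mol. The blind forecast of 12.0 kcal/mol for the reaction energy in electronic energy between the separate, relaxed molecules of the two sides at ωB97M-V/def2-TZVP//B3LYP-D3(BJ)/ma-def2-SVP (with p functions on hydrogen) in a conductor-like polarizable continuum model of acetonitrile came out 2.6 kcal/mol too high.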